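Which bonds have to be made and broken in `C[C:3]1(C)[C:4](=O)[O:9][C@H:7]1C(F)(F)F>>C[C:3](C)=[CH:7]C(F)(F)F.O=[C:4]=[O:9]`? Two bonds break: C3-C4 and C7-O9. They are single bonds of one ring, and they stand opposite each other in it. The two remaining ring bonds stay in place as connections: C3-C7 rises to a double bond, and O9-C4 rises to a double bond. No two atoms that start apart end up bonded to each other.

What is the starting molecule? `C[C:3]1(C)[C:4](=O)[O:9][C@H:7]1C(F)(F)F` holds a ring of four atoms, running C3, C4, O9, C7 and back to C3. C4 is a carbonyl carbon with an unlabelled oxygen doubly bonded to it, and O9 is the ring oxygen attached to C4, so the ring contains an ester group. The step drawn here, read from left to right, is a loss of carbon dioxide from a beta-lactone ([2+2] cycloreversion to an alkene).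

What comes out of the ring? Two separate molecules leave the reaction arrow. One is `C[C:3](C)=[CH:7]C(F)(F)F`, in which C3 and C7 are joined by the double bond. The other is `O=[C:4]=[O:9]`, whose carbon is C4, with O9 on one side and the unlabelled oxygen on the other. Every atom on both sides of the arrow is drawn with no formal charge.

What does each reacting atom carry? C3 bears two methyl groups, and with C4 and C7 it has four carbon neighbours in the ring compound. In the alkene it keeps the two methyl groups and has C7 as its third carbon neighbour. C7 bears one hydrogen and a trifluoromethyl group, and it is drawn as a stereocentre. In the alkene C7 keeps that hydrogen and that trifluoromethyl group, and it is a stereocentre no longer. C4 carries no group beyond its carbonyl oxygen, and O9 carries none at all.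

Does any group change its place? The two methyl groups, the hydrogen and the trifluoromethyl group each stay on the atom that bears them in the ring compound. The alkene therefore has two methyl groups at one end of its double bond, and a hydrogen and a trifluoromethyl group at the other.

How far a bond has come means the share that it has made of its change in Wiberg bond order between the path's two ends; energies are electronic, at B3LYP-D3(BJ)/def2-SVP, in the gas phase, counted from the minimum at the reactant end of the path. This step's barrier is 44.1 kcal/mol and its reaction energy -17.7 kcal/mol. The saddle point in numbers: C3-C4 1.84 Å (bond order 0.48) and C7-O9 2.06 Å (bond order 0.25). At the saddle point the two breaking bonds have come 60% of their way on the mean; its class, 142 steps computed alike, has a median of 59%, with eight of ten from 57% to 60%: this step lies at the upper edge of that span, within a point of its end. Up to a reaction energy of -14.7 kcal/mol, their median, these steps make up the more downhill half, with saddle points at a median of 59%; the other half at 59%: within a point of each other: in this class the two halves do not part; this step is of the more downhill half. Beside two other classes computed alike, from the most downhill on, each with its median reaction energy and the median of how far the bonds have come at its saddle points: 222 steps of the kind a diimide reduction of an alkene: -71.4 kcal/mol, 21%; this step's own class, 142 steps: -14.7 kcal/mol, 59%; 49 steps of the kind a loss of carbon monoxide from a pyrrole-2,3-dione to an imidoylketene: +39.7 kcal/mol, 75%. Over the steps of this step's class the bond in C3-C4's place is the further along at the saddle point in 0 of every 100, the one in C7-O9's place in 98; in 2 the two are level or no call can be made; in this step C7-O9 is the further along. On a next step of this step's class allow for 2 points to either side of the class's median: eight of ten or more of its steps lie within that. At the more reliable ωB97M-V/def2-TZVP the median reaction energy for the loss of carbon monoxide from a pyrrole-2,3-dione to an imidoylketene would be about +31 kcal/mol in place of +39.7 kcal/mol.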